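`CC[c:4]1[n:3][n:1][nH:9][cH:5]1`

In both members a five-membered ring holds three nitrogen atoms, N3, N1 and N9, and two carbon atoms, C4 and C5. N9 carries a hydrogen atom, C5 carries another, and C4 carries the alkyl group. The ethyl member is `CCc1c[nH]nn1`, and its step reads `CC[c:4]1[n:3][n:1][nH:9][cH:5]1>>[H]/[N:9]=[CH:5]/[C-:4](CC)[N+:3]#[N:1]`. The methyl member is `Cc1c[nH]nn1`, and its step reads `C[c:4]1[n:3][n:1][nH:9][cH:5]1>>[H]/[N:9]=[CH:5]/[C-:4](C)[N+:3]#[N:1]`. As drawn, N9-N1 breaks and the ring opens to a chain. In that chain C4 has a formal negative charge and N3 a formal positive charge, while C5 and N9 make up an imine end. The varied group therefore sits on a reacting atom, C4, which is no end of the bond that is cut.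

The forecaster reasoned that methyl and ethyl differ very slightly in electronic terms, both being weak donors. It reasoned that the somewhat stronger donation of ethyl should disfavour the negative charge growing on C4, and that its greater polarizability might offset part of that effect. The forecaster thought that the alkyl group would feel nothing spatial from a bond opening on the other side of the ring. The two barriers were therefore expected to be practically indistinguishable.

The question is now how high each barrier stands, and for that a convention is needed: unless something else is named, an energy here is an electronic energy at ωB97M-V/def2-TZVP on geometries from B3LYP-D3(BJ)/def2-SVP in the gas phase, and a barrier is counted from the minimum at the reactant end of the path. At this level of theory the barrier of the ethyl member and that of the methyl member lie 0.2 kcal/mol apart, which counts as about the same. On the ranking, the forecast that the two barriers would come out about the same holds: the barrier for the methyl member, 35.5 kcal/mol, and that for the ethyl member, 35.3 kcal/mol, are about the same. On the size of the difference, the forecast of 0.3 kcal/mol for the gap between the two barriers came out 0.1 kcal/mol too large, which counts as a hit.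

Next comes the transition state of each member, in which the reacting atoms form a ring of five atoms. For what is said about bonds, the bond orders are of Wiberg's kind, in the IAO basis, at B3LYP-D3(BJ)/def2-SVP. The bond to ask about is N9-N1. The calculation gives N9-N1 measuring 2.22 Å at the transition state of the ethyl member, and N9-N1 has covered 78% of the way to its product bond order. Set side by side, the two members are about the same in the N9-N1 distance and the share of its change in bond order that N9-N1 has made, all at the transition state. As for the place of the saddle point on the path, the transition state is late in both members. Where the step ends is the remaining question, and at this level the reaction energy in electronic energy between the minima at the two ends of the path at ωB97M-V/def2-TZVP//B3LYP-D3(BJ)/def2-SVP in the gas phase for the methyl member, 26.9 kcal/mol, and that for the ethyl member, 26.6 kcal/mol, are about the same. On the geometries' own level the calculation gives a 30.0 kcal/mol barrier at B3LYP-D3(BJ)/def2-SVP for the ethyl member and a 30.0 kcal/mol barrier at B3LYP-D3(BJ)/def2-SVP for the methyl member.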